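The bonds that have to be made and broken can be read from the labelled reaction `O[CH:6]=[O:1].CO[C:3](C)([CH3:7])[CH3:5]>>CO[C:3](C)=[CH2:5].O[CH:6]([OH:1])[CH3:7]`. What changes in this step is this: a carbon-carbon bond forms, a hydrogen-oxygen bond forms, a carbon-carbon bond breaks, a carbon-hydrogen bond breaks, a carbon-carbon single bond becomes a double bond and a carbon-oxygen double bond becomes a single bond; the class of this step holds steps that start from two molecules, taken from a public data set and computed anew, that share one pattern of such changes with it. Of a structure only the changing bonds, and which of them have an atom in common, decide on membership; 10 non-hydrogen atoms is the largest member's size. C6-C7 and O1-H5 form, while C7-C3 and H5-C5 break. One reactant is formic acid: C6 is its carbonyl carbon, double-bonded to O1 and bearing a hydroxyl group and a hydrogen atom. The other is methyl tert-butyl ether, whose quaternary carbon C3 bears the methoxy group and three methyl groups. Two of these methyl groups take part: C7 is the carbon of one, and C5 is the carbon of another, which gives up H5. At the saddle point the reacting atoms C6, C7, C3, C5, H5 and O1 form a ring of six atoms. C3-C5 rises to a double bond, and C6-O1 drops to a single bond. One product is an enol ether, in which C3 bears the methoxy group and one methyl group, and C5 is a methylene end. The other is a geminal diol, the hydrate of acetaldehyde, in which C6 bears C7 as a methyl group, two hydroxyl groups and a hydrogen atom, one hydroxyl group being the new O1-H5 unit. Geometries from B3LYP-D3(BJ)/def2-SVP; on them electronic energies in the gas phase, barriers from the separated molecules. This step's barrier reads 84.2 kcal/mol at B3LYP-D3(BJ)/def2-SVP and 94.1 kcal/mol at ωB97M-V/def2-TZVP, a move by +9.9 kcal/mol. Among the 48 steps of its class computed alike the median move is +9.4 kcal/mol; between +6.9 kcal/mol and +11.7 kcal/mol lie eight of ten: this step lies inside that span. What carries over to a next step computed alike is the barrier at B3LYP-D3(BJ)/def2-SVP plus the class's median, with an allowance of 2.5 kcal/mol, as an estimate of the barrier at ωB97M-V/def2-TZVP: of the steps counted, eight of ten or more bear that out. If nothing is added, this step's barrier at B3LYP-D3(BJ)/def2-SVP is 9.9 kcal/mol off the one at ωB97M-V/def2-TZVP; with the median added the sum reads 93.6 kcal/mol and misses by 0.5 kcal/mol: within the allowance. This step belongs to the 48 steps counted.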